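Student: Here is a step drawn from left to right, `C[O:8][C:2][CH2:4]c1ccc(C(F)(F)F)cc1>>C[O:8]/[CH:2]=[CH:4]\c1ccc(C(F)(F)F)cc1`; how high is its barrier, and what does the saddle point on the way look like?

Tutor: We can take that slowly, starting from the drawing. The step drawn here, read from left to right, is a 1,2-shift of hydrogen in a singlet carbene.

Look at the left side. C2 carries two bonds only, one to O8 and one to C4, and O8 bears a methyl group. C4 carries two hydrogens, H4 among them, and a benzene ring with a trifluoromethyl group in the para position. On the right, the former H4 sits on C2, so H4-C4 breaks and H4-C2 forms. C4-C2 is single on the left and double on the right, so it rises to a double bond. O8-C2 is drawn single on both sides. The ring and the methyl group stay where they are.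

That leaves several open questions. How long are the two bonds to H4 at the saddle point? How far has each changed there? What becomes of C4-C2 and O8-C2?

On the left, the calculation has an H4-C4 distance of 1.10 Å at the reactant end of the path, and on the right, an H4-C2 distance of 1.10 Å at the product end of the path. The optimised saddle point has 1.32 Å for H4-C2 and 1.33 Å for H4-C4 at the transition state.

To follow the bonds, we need a measure: by bond order is meant the Wiberg bond order in the IAO basis, by charge the IAO charge, at B3LYP-D3(BJ)/def2-SVP. H4-C2 has made 46% of its change in bond order at the transition state, and H4-C4 has made 51% of its change in bond order. The same structure has a C4-C2 bond order of 1.43 and an O8-C2 bond order of 1.23.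

And the charge on the travelling atom? H4 carries a charge of 0.11 e on H4 at the reactant end of the path and a charge of 0.23 e on H4 at the transition state. Its new partner C2 carries a charge of 0.00 e on C2 at the reactant end of the path and a charge of -0.09 e on C2 at the transition state.

Where does this saddle point lie between the two ends? The transition state is central, and the path has a single stage.

Now to your main question, the height. From here on, the level is ωB97M-V/def2-TZVP//B3LYP-D3(BJ)/def2-SVP in the gas phase and the energies are given in electronic energy with zero-point energy, unless something else is named; a barrier is counted from the minimum at the reactant end of the path. The climb from the left structure comes out as a barrier of 22.3 kcal/mol in electronic energy with zero-point energy above the minimum at the reactant end of the path at ωB97M-V/def2-TZVP//B3LYP-D3(BJ)/def2-SVP in the gas phase.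

Where does the step end? It closes with a reaction energy in electronic energy with zero-point energy between the minima at the two ends of the path at ωB97M-V/def2-TZVP//B3LYP-D3(BJ)/def2-SVP in the gas phase that comes to -44.9 kcal/mol.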